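`CCC[C:7]#[N+:9][S-:1].CNC(=O)[CH:3]=[CH2:5]`

A propyl chain sits on C7 and an amide carbonyl sits on C3 in the reaction `CCC[C:7]#[N+:9][S-:1].CNC(=O)[CH:3]=[CH2:5]>>CCC[C:7]1=[N:9][S:1][CH2:5][C@H:3]1C(=O)NC`. The step drawn here, read from left to right, is a 1,3-dipolar cycloaddition of a nitrile sulfide to an alkene.

What is the molecule that holds C7? In `CCC[C:7]#[N+:9][S-:1]`, C7 carries the propyl chain and a triple bond to N9. N9 bears a formal positive charge and is bonded to S1. S1 is the terminal atom of the chain and bears a formal negative charge. Neither N9 nor S1 carries any other group.

What is its partner? In `[CH2:5]=[CH:3]C(=O)NC`, C3 and C5 share the double bond. C3 bears one hydrogen and the carbonyl carbon of an amide, whose nitrogen carries one hydrogen and one methyl group. C5 is a methylene end with two hydrogens and no other group.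

Which bonds change? Two bonds form. C7-C3 is a new bond between the propyl-bearing carbon and the amide-bearing carbon. S1-C5 is a new bond between the terminal sulfur and the methylene end. C3-C5 drops to a single bond. C7-N9 is drawn as a triple bond on the left and as a double bond on the right. The propyl chain and the amide appear on the list of changes with none of their own bonds.

What is new in the product? `CCC[C:7]1=[N:9][S:1][CH2:5][C@H:3]1C(=O)NC` holds a five-membered ring with sulfur and nitrogen as neighbours, and it carries no formal charges. C3 is a stereocentre as drawn, bearing the amide and one hydrogen within the ring.

Both barriers are electronic energies in the gas phase, counted from the complex of the two partners, on geometries from B3LYP-D3(BJ)/def2-SVP. From the separated molecules this step's barrier at B3LYP-D3(BJ)/def2-SVP reads -3.4 kcal/mol: the minus sign means that the saddle point lies below them; they first bind to a complex 13.5 kcal/mol below them, and from that complex the barriers here are counted. The depth of the complex is no sharp number here: in a double-zeta basis close partners borrow each other's basis functions, and that lowers both the complex and the transition state by a few kcal/mol against the separated molecules.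

At B3LYP-D3(BJ)/def2-SVP this step's barrier is 10.1 kcal/mol, at ωB97M-V/def2-TZVP 12.5 kcal/mol: a move by +2.4 kcal/mol. In its class, 667 steps computed alike, the same change comes to +2.8 kcal/mol in the median and to between +1.7 kcal/mol and +4.0 kcal/mol in eight of ten: this step lies inside that span. A next step of this class computed alike: its barrier at B3LYP-D3(BJ)/def2-SVP plus the class's median, give or take 1.2 kcal/mol, is what to expect at ωB97M-V/def2-TZVP: it held in eight of ten or more of these steps. On this step itself 10.1 kcal/mol with the median added gives 12.9 kcal/mol, 0.4 kcal/mol from the 12.5 kcal/mol at ωB97M-V/def2-TZVP: within that allowance; with nothing added the two barriers lie 2.4 kcal/mol apart; this step is itself among the 667 steps counted.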